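`O=[N+]([O-])c1ccc([N:6]=[N+:4]=[N-:5])cc1.CO[CH:7]=[CH2:9]`

Five atoms make up the ring in which the bonds change: N6, N4 and N5 of the azide, and C7 and C9 of the alkene. The reaction as drawn is `O=[N+]([O-])c1ccc([N:6]=[N+:4]=[N-:5])cc1.CO[CH:7]=[CH2:9]>>CO[C@H:7]1[N:5]=[N:4][N:6](c2ccc([N+](=O)[O-])cc2)[CH2:9]1`. As drawn, from left to right, this step is a 1,3-dipolar cycloaddition of an azide to an alkene. In the azide, N6 is the nitrogen attached to the aromatic ring, and the nitro group stands para to it on that ring. N4 is the central nitrogen, with a formal positive charge, and N5 is the terminal nitrogen, with a formal negative charge. In the alkene, C7 bears the methoxy group and one hydrogen, and C9 is the methylene end. Two bonds form, N6-C9 and N5-C7, and each joins one end of the azide chain to one carbon of the alkene. N6-N4 drops to a single bond, and C9-C7 drops to a single bond. N4 and N5 are drawn with a double bond in the product, and the formal charges of the azide are gone there. The aromatic ring stays on N6 and the methoxy group stays on C7, so the new ring holds three nitrogens in a row and two carbons. C7 is drawn as a stereocentre in the product.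

The path can now be followed from the reactant end. What follows is electronic energy at B3LYP-D3(BJ)/def2-SVP in the gas phase, with each barrier counted from the complex of the two partners, wherever nothing else is named. By bond order is meant the Wiberg bond order in the IAO basis. The atoms to look at are N6 with C9 and N5 with C7. 25% of the way along the stretch of the path in which the bonds change, the electronic energy at B3LYP-D3(BJ)/def2-SVP in the gas phase lies 18.2 kcal/mol above the complex of the two partners; N6-C9 measures 2.33 Å (bond order 0.15), N5-C7 measures 2.41 Å (0.15). Where does the transition state lie? 45% of the stretch of the path in which the bonds change lies before the transition state. How far have the two new bonds changed at that point? The two forming bonds have made 35% of their change in bond order at the transition state, on average: by that measure (under 40% early, over 60% late) it is early; where it lies on the way, in per cent of the stretch, is another measure. How high does the transition state stand? The computed climb comes out as a 21.3 kcal/mol barrier at B3LYP-D3(BJ)/def2-SVP in the gas phase, in electronic energy, above the complex of the two partners. Beside it stands a 26.3 kcal/mol barrier at ωB97M-V/def2-TZVP//B3LYP-D3(BJ)/def2-SVP in the gas phase, in electronic energy, above the complex of the two partners. Along the path the bonds change in one stage. N6-C9 and N5-C7 are again the bonds to look at. 76% of the way along the stretch of the path in which the bonds change, the electronic energy at B3LYP-D3(BJ)/def2-SVP in the gas phase lies 8.1 kcal/mol above the complex of the two partners; N6-C9 measures 1.81 Å (bond order 0.74), N5-C7 measures 1.81 Å (0.72). From the point at 76% of that stretch the energy has 30.4 kcal/mol yet to fall to the minimum at the product end of the path. The calculation gives a -22.3 kcal/mol reaction energy at B3LYP-D3(BJ)/def2-SVP in the gas phase, in electronic energy, between the minima at the two ends of the path.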